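`[CH2:5]=[O+:9][O-:7].C[C:8]1=[CH:1]CCCC1=O>>C[C@@:8]12C(=O)CCC[C@@H:1]1[O:7][O:9][CH2:5]2`

`[CH2:5]=[O+:9][O-:7].CO[C:8]1=[CH:1]CCCC1=O>>CO[C@@:8]12C(=O)CCC[C@@H:1]1[O:7][O:9][CH2:5]2`

The pair shown is made of two reactions of a single class: from left to right as drawn, a 1,3-dipolar cycloaddition of a carbonyl oxide to an alkene each time.

The methyl member and the methoxy member start from the same carbonyl oxide, its chain running C5, O9, O7, and in each the second molecule on the left-hand side is a six-membered ring ketone with a ring double bond between C8 and C1. C8 is the alkene carbon bonded to the ketone carbon, and C1 carries one hydrogen. On the right-hand side of each reaction stands one molecule with two fused rings: the six-membered ketone ring and a new five-membered ring of C8, C1, O7, O9 and C5. That side has two bonds that the left-hand side lacks: C5-C8 forms, and O7-C1 forms. C5-O9 drops to a single bond, and the formal charges on O9 and O7 are gone. C8-C1 drops to a single bond. The one changed group stands on C8: a methyl group in the methyl member, a methoxy group, attached through its oxygen, in the methoxy member. It sits directly on an atom whose bonds change, on the left-hand side at an alkene carbon, and on the right-hand side at a ring-fusion carbon that also holds C5, C1 and the ketone carbon.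

Gas phase and electronic energy are common to the four reaction energies; right-hand side less left-hand side, taken between the separate, relaxed molecules of the two sides: that is either member's reaction energy; the structures of reactants and products were optimised once, at B3LYP-D3(BJ)/def2-SVP, and both levels use them; two reaction energies within 1.0 kcal/mol of each other are too close to call; otherwise the more negative one is named as the lower.

For the reaction energy at B3LYP-D3(BJ)/def2-SVP the calculation returns -61.8 kcal/mol for the methyl member and -60.2 kcal/mol for the methoxy member; the two differ by 1.6 kcal/mol, with the methyl member the lower.

The reaction energies at B3LYP-D3(BJ)/def2-TZVP are -54.5 kcal/mol (the methyl member) and -52.8 kcal/mol (the methoxy member): the methyl member is lower in reaction energy by 1.7 kcal/mol.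

The difference, the methoxy member's reaction energy less the methyl member's, is what a formal exchange would cost or give: the methoxy member's reaction forwards together with the methyl member's backwards.

On going from B3LYP-D3(BJ)/def2-SVP to B3LYP-D3(BJ)/def2-TZVP the reaction energy of the methyl member shifts by +7.3 kcal/mol, the one of the methoxy member by +7.4 kcal/mol; the difference was +1.6 kcal/mol and becomes +1.7 kcal/mol: a change of 0.1 kcal/mol.

Within the class (196 counted pairs from 175 reactions), by size, reaction energies shift by 6.9 kcal/mol in the median and differences change by 0.4 kcal/mol; eight in ten differences change by no more than 0.9 kcal/mol; ranking is possible at B3LYP-D3(BJ)/def2-SVP for 136 pairs: at B3LYP-D3(BJ)/def2-TZVP the ranking comes out the same in 126, opposite in none, too close to call in 10; this pair is part of that count.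

On a further pair from this class, carry the difference at B3LYP-D3(BJ)/def2-SVP over unchanged; eight times out of ten the difference at B3LYP-D3(BJ)/def2-TZVP lies within 0.9 kcal/mol of that; of the 136 ranked pairs the ranking survives in 126; single reaction energies are shifted at least twice as much, 6.9 kcal/mol against 0.4 kcal/mol in the median; what is measured is the change of level, not the error of either level.

In this pair the difference changes by 0.1 kcal/mol, within the rule's 0.9 kcal/mol; and the methyl member keeps the lower reaction energy from B3LYP-D3(BJ)/def2-SVP to B3LYP-D3(BJ)/def2-TZVP.

How often such an estimate holds was counted on some computed cases of the class; for further cases it may hold less often.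

The reaction energies are better taken from ωB97M-V/def2-TZVP, which on the same geometries gives -66.4 kcal/mol for the methyl member and -65.3 kcal/mol for the methoxy member.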